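Which bonds change when this sulfine meets this alkyne, and what barrier does the step carry? In `CC(C)/[C:7](C)=[S+:9]/[O-:1].C[C:3]#[C:2]Br>>CC(C)[C@:7]1(C)[S:9][O:1][C:3](C)=[C:2]1Br`, C7 of the sulfine carries a methyl group and an isopropyl group and is double-bonded to S9, which holds O1; the formal positive charge stands on S9 and the formal negative charge on O1. The alkyne has bromine on C2 and a methyl group on C3, and these two carbons share the triple bond. As drawn, from left to right, this step is a 1,3-dipolar cycloaddition of a sulfine (a thiocarbonyl oxide) to an alkyne. This sulfine has two forms, and this step starts from the one with the larger group on carbon across from the oxygen; its barrier and reaction energy count from that form alone. Two bonds form. C7-C2 is a new bond between the sulfine carbon and the alkyne carbon that bears bromine, and O1-C3 is a new bond between the oxygen and the alkyne carbon that bears the methyl group. C7-S9 drops to a single bond, and C2-C3 drops to a double bond. The product is a neutral five-membered ring of C7, S9, O1, C3 and C2, with the formal charges gone. C7 in it bears the methyl group, the isopropyl group, S9 and C2, and is drawn as a stereocentre. The structures are the gas-phase ones throughout, and a solvent model is laid on them in single-point calculations; barriers are told in electronic energy, at B3LYP-D3(BJ)/def2-SVP; each barrier stands above the separated molecules. The barrier of this step is 12.9 kcal/mol in the gas phase, 15.0 kcal/mol in a conductor-like polarizable continuum model of toluene, a shift of +2.1 kcal/mol with the change of medium. Looking at all 695 counted steps of this class, the shift of the barrier has +1.7 kcal/mol as its median and +0.9 kcal/mol to +2.3 kcal/mol as the span of eight in ten; this step is one of the counted; it lies within that span. Turning to a further step of this class, the barrier in the conductor-like model of toluene is estimated as the one in the gas phase plus 1.7 kcal/mol, plus or minus 0.8 kcal/mol (so far does the span reach from its median); such a margin leaves the continuum model's own error aside. With this step's own numbers the rule reads 12.9 kcal/mol plus 1.7 kcal/mol, or 14.6 kcal/mol, and the calculation in the conductor-like model of toluene has 15.0 kcal/mol; the two lie 0.4 kcal/mol apart, inside the margin; with nothing added the gap would be 2.1 kcal/mol. Oxidised sulfur needs a larger basis than def2-SVP. This step's gas-phase barrier is better taken from ωB97M-V/def2-TZVP, which on the same geometries gives 23.0 kcal/mol.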